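Look at what sits on the reacting atoms in this drawing: `N1CC(=C(C(=O)/[CH:8]=[CH:6]/C=C/c2ccccc2)C1=O)O.[cH:9]1[cH:3][cH:5]o[cH:4]1>>[C@@H:8]1([C@H:4]2O[C@@H:5]([C@@H:6]1/C=C/c1ccccc1)[CH:3]=[CH:9]2)C(C1=C(CNC1=O)O)=O`. C8 carries a ketone carbonyl, and that carbonyl is bonded to a five-membered ring holding an enol hydroxyl group and an amide nitrogen. C6 carries a chain that runs through a further alkene to a phenyl ring. In the furan, C4 and C5 are each bonded to the ring oxygen, and C3 and C9 link them on the other side.

Read left to right, the step is a Diels-Alder reaction.

Which bonds have to change? You need two new bonds, C6-C5 and C8-C4. C8-C6 becomes a single bond. In the furan ring, C3-C9 turns into a double bond, while C5-C3 and C9-C4 drop to single bonds. In the product, the ring oxygen bridges C5 and C4.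

Now, what would you predict from the drawing? The forecaster was given the structures, the changing bonds, the method and the questions, and no number. The forecaster reasoned that the ketone on C8 would be a strong acceptor. It expected the largest orbital coefficient at C6. It reasoned that electrons from the furan should flow mainly into C6. C6-C5 should therefore be the tighter bond at the transition state, and C8-C4 should be clearly looser. The forecaster reasoned that the furan must give up its aromatic stabilisation and that the substrate would lose its extended conjugation. It thought the strong acceptor should pay back part of that cost.

How high does the barrier lie?

Numbers mean gas-phase electronic energy, counted from the separated molecules. The neural network potential OrbMol v2 provided both energies and geometries. The potential imitates ωB97M-V with def2-TZVPD. Geometries and energies both carry a correction from a small network trained on similar steps at the potential's target DFT level.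

So how long are the two new bonds? The computed saddle point shows lengths of 2.02 Å for C6-C5 and 2.17 Å for C8-C4. The forecast of 2.05 Å for C6-C5 ended up 0.03 Å too long. Turning to the bond at C4, the guess of 2.50 Å for C8-C4 came out 0.33 Å too long.

Bond orders give you a second view of the same picture. GFN2-xTB supplied the Wiberg bond orders and the charges. The two new bonds show C6-C5 with a bond order of 0.42 at the saddle and C8-C4 with a bond order of 0.32. The alkene of the substrate has C8-C6 with a bond order of 1.34. Around the furan ring you read C5-C3 with a bond order of 1.26, C3-C9 with a bond order of 1.57 and C9-C4 with a bond order of 1.30.

For this step the calculation gives a barrier that comes to 20.6 kcal/mol. The blind guess of 17.0 kcal/mol for the barrier ended up 3.6 kcal/mol too low. A single initial conformer underlies the barrier.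

And what about the product side? The balance of the step comes out as an energy of reaction of -7.7 kcal/mol between the separate, relaxed molecules of both sides. The carbonyl group on the alkene lies away from the diene (exo), and the other approach is not told here.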